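The groups at the reacting atoms can be read straight off the drawing: `[cH:6]1[cH:9][n:4][n:1][cH:7][n:2]1.CO/[CH:11]=[CH:5]/C#N>>CO[C@@H:11]1[C@H:7]2[N:1]=[N:4][C@H:9]([CH:6]=[N:2]2)[C@H:5]1C#N`. As drawn, from left to right, this step is a Diels-Alder reaction of an azine with an alkene. The azine is a six-membered ring of three carbons and three nitrogens, with N4 and N1 side by side and N2 apart from them. Its reacting carbons, C9 and C7, stand opposite each other in the ring, and each carries one hydrogen. C9 has N4 and C6 as ring neighbours, while C7 sits between N1 and N2. The alkene is a small open-chain molecule with a methoxy group on C11 and a cyano group on C5, and each of these two carbons carries one hydrogen. The product is a single bicyclic molecule with C7 and C9 as its bridgeheads. Two bonds form: C9-C5 and C7-C11. Three bridges of two atoms each join C7 to C9: N1 and N4, N2 and C6, C11 and C5. No bond breaks. N4-N1 rises to a double bond, and C6-N2 rises to a double bond. C5-C11 drops to a single bond. C9-N4, N1-C7, C6-C9 and C7-N2 each drop to a single bond. The product's drawing marks C7, C9, C11 and C5 as stereocentres. Each reaction energy is taken between the separate, relaxed molecules of the two sides; the energies are electronic, in the gas phase; both levels are run on one set of geometries, from B3LYP-D3(BJ)/def2-SVP. From B3LYP/def2-SVP to B3LYP-D3(BJ)/def2-SVP this step's reaction energy goes from 6.4 kcal/mol to -2.1 kcal/mol; that is a shift of -8.5 kcal/mol; the two levels give the reaction energy opposite signs. Among the 586 steps counted for this class, the shift has a median of -10.4 kcal/mol, eight of ten from -12.3 kcal/mol to -8.6 kcal/mol; among those counted, this step lies over that span. For a further step in this class, its reaction energy at B3LYP/def2-SVP less 10.4 kcal/mol stands for the one at B3LYP-D3(BJ)/def2-SVP; 1.9 kcal/mol is the margin (how far that span reaches from its median); such a margin covers the move from one level to the other and says nothing of the error left at the second. Applied to this step, the rule turns 6.4 kcal/mol into -4.0 kcal/mol (less 10.4 kcal/mol), where B3LYP-D3(BJ)/def2-SVP gives -2.1 kcal/mol; the difference, 1.9 kcal/mol, is inside the margin; a step beyond the span's end nearer the median can still lie inside the margin, which is the span's longer side. For steps of this kind the more reliable ωB97M-V/def2-TZVP puts the reaction energy about 4 kcal/mol lower than B3LYP-D3(BJ)/def2-SVP does, which would make it about -6 kcal/mol for this step.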